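`O=c1o[cH:4][cH:3][c:1](-c2ccccc2)[cH:7]1.CO[C:2]#[CH:5]>>CO[C:2]1=[CH:5][C@@H:7]2C(=O)O[C@H:4]1[CH:3]=[C:1]2c1ccccc1`

`O=c1o[cH:4][cH:3][c:1](-c2ccccc2)[cH:7]1.[CH:5]#[CH:2]>>O=C1O[C@@H:4]2[CH:3]=[C:1](c3ccccc3)[C@H:7]1[CH:5]=[CH:2]2`

As drawn, from left to right, either reaction is a Diels-Alder reaction of a 2-pyrone with an alkyne.

Single change between the two: C2 carries a methoxy group in the methoxy member and a hydrogen in the hydrogen member. Everything else is drawn alike. C2 is itself a reacting atom: it gains a bond in both reactions, and its group stays on it in the product. The alkyne is therefore a methoxy-bearing one in the methoxy member and plain acetylene in the hydrogen member; its other carbon, C5, has a hydrogen in both.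

The pyrone is the same molecule in both reactions: a six-membered ring of five carbons and one oxygen, with a carbonyl group on a carbon beside that oxygen. Labelled, the ring runs from the ring oxygen through C4, C3, C1 and C7 to the carbonyl carbon, and a phenyl group is on C1.

Two bonds form: C7-C5 and C4-C2. Each joins an end of the pyrone's diene to an alkyne carbon. As drawn, no bond breaks outright. C3-C4 and C7-C1 each drop to a single bond, C1-C3 rises to a double bond, and C5-C2 is triple in the alkyne and double in the product.

Each product is a bicycle with bridgeheads C4 and C7, joined by three bridges of two atoms each: the ring oxygen with the carbonyl carbon, C3 with C1, and C2 with C5.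

The zero of both barriers is the separated molecules; the level B3LYP-D3(BJ)/def2-SVP and the gas phase apply to every barrier here; gaps of 1.0 kcal/mol or less are left uncalled; no structure is optimised anew for the other kind of energy: geometries and harmonic frequencies are those of B3LYP-D3(BJ)/def2-SVP; a zero-point-corrected energy holds the electronic energy and the zero-point energy of the harmonic vibrations.

The methoxy member comes to a barrier of 17.9 kcal/mol in electronic energy, the hydrogen member to one of 18.9 kcal/mol, a gap of 1.0 kcal/mol: too close to call.

In the zero-point-corrected energy, the methoxy member has a barrier of 18.6 kcal/mol and the hydrogen member one of 20.0 kcal/mol; the methoxy member's is the lower by 1.4 kcal/mol.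

The methoxy member's barrier moves by +0.7 kcal/mol from electronic energy to the zero-point-corrected energy, the hydrogen member's by +1.1 kcal/mol; the hydrogen member's barrier less the methoxy member's makes a gap of +1.0 kcal/mol before the change and of +1.4 kcal/mol after, a move of 0.4 kcal/mol.

Across 550 counted pairs of 320 reactions in this class, 0.7 kcal/mol is the median size of a barrier's move and 0.2 kcal/mol that of a gap's; eight of ten gaps move by 0.3 kcal/mol or less; of the 355 pairs whose gap is called in electronic energy, the order in the zero-point-corrected energy is the same in 347, the reverse in none and too close to call in 8; the class's count takes in this pair too.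

Where a further pair of the class comes in, what the gap is in electronic energy serves as the estimate in the zero-point-corrected energy, and eight of ten stay within 0.3 kcal/mol of that; against a gap's 0.2 kcal/mol, a barrier's own median move is 0.7 kcal/mol: twice as much or more; none of these numbers says how accurate the harmonic treatment is.

Here the gap moves by 0.4 kcal/mol, which is beyond the allowance of 0.3 kcal/mol; too close to call in electronic energy, the pair's order is called in the zero-point-corrected energy: the methoxy member has the lower barrier.

How often such an estimate holds was counted on some computed cases of the class; for further cases it may hold less often.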